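`COc1ccc([C:3](=[O:2])[SiH3:7])cc1>>COc1ccc([C:3][O:2][SiH3:7])cc1`

`O=[N+]([O-])c1cccc([C:3](=[O:2])[SiH3:7])c1>>O=[N+]([O-])c1cccc([C:3][O:2][SiH3:7])c1`

Each of the two reactions drawn here, read from left to right, is a 1,2-shift of silicon from carbon to oxygen in an acylsilane.

In both reactions the reacting core is the same: a carbonyl carbon, C3, is double-bonded to oxygen O2 and single-bonded to silicon Si7, which carries three hydrogens, and the remaining bond of C3 goes to a benzene ring. The bond changes are shared by the 4-methoxyphenyl member and the 3-nitrophenyl member: Si7-O2 forms, Si7-C3 breaks, and C3-O2 drops to a single bond. The one group that is changed is the aryl group on C3, an atom that loses a bond. In the 4-methoxyphenyl member the ring bears a methoxy group para to the ring carbon joined to C3; in the 3-nitrophenyl member it bears a nitro group meta to that ring carbon. Neither substituent stands on a reacting atom or next to one: each lies further off, on the ring. Each product is a siloxycarbene. There C3 has two bonds, one to the ring and one to O2, and carries no hydrogen, while O2 links C3 to Si7, which still bears its three hydrogens.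

No structure is optimised anew for either level: the geometries are those of B3LYP-D3(BJ)/def2-SVP; the zero of both barriers is the reactant at its lowest located minimum; electronic energy and the gas phase apply to every barrier here; a gap is called only where it is larger than 1.0 kcal/mol.

For the 4-methoxyphenyl member the barrier at B3LYP/def2-SVP is 32.5 kcal/mol, for the 3-nitrophenyl member it is 34.8 kcal/mol; between the two lies a gap of 2.3 kcal/mol, the 4-methoxyphenyl member being the lower.

At B3LYP-D3(BJ)/def2-SVP one finds a barrier of 33.9 kcal/mol for the 4-methoxyphenyl member and of 36.3 kcal/mol for the 3-nitrophenyl member, a gap of 2.4 kcal/mol with the 4-methoxyphenyl member as the lower.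

Set against B3LYP/def2-SVP, B3LYP-D3(BJ)/def2-SVP moves the 4-methoxyphenyl member's barrier by +1.4 kcal/mol and the 3-nitrophenyl member's by +1.5 kcal/mol; taken as the 3-nitrophenyl member's barrier less the 4-methoxyphenyl member's, the gap is +2.3 kcal/mol at B3LYP/def2-SVP and +2.4 kcal/mol at B3LYP-D3(BJ)/def2-SVP, a move of 0.1 kcal/mol.

Among 98 counted pairs that 80 reactions of the class form, a gap moves by 0.3 kcal/mol in the median where a barrier moves by 1.6 kcal/mol (sizes alone), and by 0.5 kcal/mol or less in eight pairs of ten; of the 61 pairs whose gap is called at B3LYP/def2-SVP, the order at B3LYP-D3(BJ)/def2-SVP is the same in 56, the reverse in none and too close to call in 5; the count takes in this pair too.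

Turning to a further pair of the class, carry the gap over from B3LYP/def2-SVP to B3LYP-D3(BJ)/def2-SVP unchanged and allow 0.5 kcal/mol, which covers eight cases of ten; against a gap's 0.3 kcal/mol, a barrier's own median move is 1.6 kcal/mol: twice as much or more; none of these numbers says how accurate either level is.

The gap of this pair moves by 0.1 kcal/mol, which lies within the 0.5 kcal/mol that covers eight cases of ten; and the order stands: the lower barrier is the 4-methoxyphenyl member's at B3LYP/def2-SVP and at B3LYP-D3(BJ)/def2-SVP.

How often such an estimate holds was counted on some computed cases of the class; for further cases it may hold less often.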